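In the azide `CS(=O)(=O)[N:4]=[N+:6]=[N-:2]` a methylsulfonyl group sits directly on N4, one of the reacting atoms, while N2 is the bare terminal nitrogen and N6 stands between the two. In the alkyne `CCCC[C:8]#[CH:1]` C1 carries hydrogen and C8 carries the chain. Two new bonds form, N4-C1 and N2-C8, as the reaction drawn here shows: `CS(=O)(=O)[N:4]=[N+:6]=[N-:2].CCCC[C:8]#[CH:1]>>CCCC[c:8]1[n:2][n:6][n:4](S(C)(=O)=O)[cH:1]1`. The product `CCCCc1cn(S(C)(=O)=O)nn1` is a five-membered ring of three nitrogens and two carbons.

The second reaction uses the same azide with the alkyne `COCC[C:8]#[CH:1]`. Both chains begin with a methylene group on C8, and that methylene bears propyl in one member and methoxymethyl in the other. The change therefore stands neither on a reacting atom nor next to one: it lies further off, where an ether oxygen replaces the middle methylene of the propyl group.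

The forecaster reasoned that the sulfonyl group would leave the azide poor in electrons. It reasoned that the ether oxygen would draw weakly on the electrons of the alkyne and that this pull would very mildly raise the barrier of the methoxymethyl member. The forecaster concluded that the two barriers would be effectively the same.

Here the level is ωB97M-V/def2-TZVP//B3LYP-D3(BJ)/def2-SVP in the gas phase, energies are told in electronic energy and a barrier is measured from the separated molecules, save where something else is named. The blind forecast that the two barriers would come out about the same does not hold: the barrier in electronic energy above the separated molecules at ωB97M-V/def2-TZVP//B3LYP-D3(BJ)/def2-SVP in the gas phase for the propyl member, 19.8 kcal/mol, is lower than that for the methoxymethyl member, 21.1 kcal/mol. On the size of the difference, the blind forecast of 0.4 kcal/mol for the gap between the two barriers in electronic energy above the separated molecules at ωB97M-V/def2-TZVP//B3LYP-D3(BJ)/def2-SVP in the gas phase came out 0.9 kcal/mol too small. Set side by side, the barrier in electronic energy above the separated molecules at ωB97M-V/def2-TZVP//B3LYP-D3(BJ)/def2-SVP in the gas phase of the propyl member lies 1.3 kcal/mol below that of the methoxymethyl member.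

The transition states come next, taken one bond at a time. Bond orders are Wiberg bond orders in the IAO basis and charges are IAO charges, at B3LYP-D3(BJ)/def2-SVP. The next bond to ask about is N2-C8, at the carbon that carries the chain. The optimised structures have N2-C8 measuring 2.19 Å at the transition state of the propyl member and N2-C8 measuring 2.22 Å at the transition state of the methoxymethyl member. At the other new bond, N4-C1 at the transition state of the methoxymethyl member, 2.14 Å, is shorter than that bond at the transition state of the propyl member, 2.18 Å. Within one structure, N4-C1 at the transition state of the propyl member, 2.18 Å, and N2-C8, 2.19 Å, are about the same, and N2-C8 at the transition state of the methoxymethyl member, 2.22 Å, is longer than N4-C1, 2.14 Å. As for progress, at the transition state of the propyl member, N2-C8 and N4-C1 are about equally far along, and at the transition state of the methoxymethyl member, N4-C1 and N2-C8 are about equally far along. Along the path, the transition state is early in both members.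

The charges on the azide come next. On the nitrogen that bears the sulfonyl group, the charge on N4 at the transition state of the methoxymethyl member, -0.42 e, is more positive than that at the transition state of the propyl member, -0.46 e. At the terminal end, the structures have N2 with a charge of -0.11 e at the transition state of the propyl member and N2 with a charge of -0.13 e at the transition state of the methoxymethyl member. On the alkyne side, the two members are about the same in the charge on C1 and the charge on C8, all at the transition state.

At the product end of the step, the reaction energy in electronic energy between the separate, relaxed molecules of the two sides at ωB97M-V/def2-TZVP//B3LYP-D3(BJ)/def2-SVP in the gas phase for the methoxymethyl member, -66.3 kcal/mol, and that for the propyl member, -66.4 kcal/mol, are about the same. A final comparison concerns the energies of the optimisation itself, where the barrier in electronic energy above the separated molecules at B3LYP-D3(BJ)/def2-SVP in the gas phase for the methoxymethyl member, 13.8 kcal/mol, and that for the propyl member, 14.0 kcal/mol, are about the same.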